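Drawing first, `COCC1([S@@H+:7][Si-:1](C)C)CC1>>COCC1([S:7][SiH:1](C)C)CC1`: two methyl groups sit on Si1, and S7 sits on a ring carbon that carries no hydrogen. As drawn, from left to right, this step is a shift of a hydrogen from sulfur to silicon in the Lewis adduct of a silylene with a single thiol molecule, the second half of the insertion into the S-H bond, computed in the gas phase. On the left the molecule carries two formal charges, plus on S7 and minus on Si1. S7 has three neighbours there: Si1, H7 and the ring carbon. Si1 also has three: S7 and the two methyl carbons. The carbon skeleton holds a three-membered ring, and its other two ring atoms are methylene groups. The substituted ring carbon also carries a methoxymethyl group, whose ether oxygen stands two bonds away from that carbon. On the right the molecule has no formal charge. S7 now has two neighbours, Si1 and the ring carbon, while Si1 has four: S7, the former H7 and the two methyl carbons. Si1-H7 is the new bond on the product side, and S7-H7 breaks. H7 is the sole hydrogen on Si1 in the product, and S7 carries none on this side. By reaction energy is meant the difference between the reactant and the product, each at its lowest located minimum; the geometries come from B3LYP-D3(BJ)/def2-SVP and stay the same at both levels; the energies are electronic, in the gas phase. The reaction energy of this step is -55.3 kcal/mol at B3LYP-D3(BJ)/def2-SVP, -57.6 kcal/mol at ωB97M-V/def2-TZVP, a shift of -2.3 kcal/mol. In this class, with 141 steps counted, the shift has its median at -1.7 kcal/mol; -2.5 kcal/mol to -0.9 kcal/mol holds eight of ten; among those counted, this step lies inside that span. With a further step of this class in hand, take 1.7 kcal/mol off the value at B3LYP-D3(BJ)/def2-SVP, and the result estimates that step's reaction energy at ωB97M-V/def2-TZVP, give or take 0.8 kcal/mol (how far that span reaches from its median); the margin is on the shift between the two levels alone, not on how accurate either level is. For this step the rule yields -55.3 kcal/mol less 1.7 kcal/mol, that is -57.0 kcal/mol; the calculation at ωB97M-V/def2-TZVP has -57.6 kcal/mol, 0.6 kcal/mol away, inside the margin; the rule aside, 2.3 kcal/mol separates the value at B3LYP-D3(BJ)/def2-SVP from the value at ωB97M-V/def2-TZVP.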